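A: Two bonds have to change in `CO[C:6](=[CH2:3])[O:9][CH2:2]/[CH:1]=[CH:7]/c1ccc(F)cc1>>CO[C:6]([CH2:3][C@H:7](c1ccc(F)cc1)[CH:1]=[CH2:2])=[O:9]`: C3-C7 has to form and O9-C2 has to break.

B: What lies between those atoms?

A: C3 is the methylene end of a double bond to C6, and C6 carries the methoxy group and O9. O9 is tied to C2, C2 to C1, and C1 is double-bonded to C7, which bears the ring with the fluorine on it. That makes a chain of six atoms, C3, C6, O9, C2, C1 and C7, and the new bond joins its two ends.

B: Then the drawn double bonds have to shift as well?

A: They do. C6-O9 rises to a double bond and C3-C6 drops to a single bond. C2-C1 rises to a double bond and C1-C7 drops to a single bond. The step drawn here, read from left to right, is a Claisen-type [3,3]-sigmatropic rearrangement of an allyl vinyl or allyl aryl ether, sulfide or amine.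

B: How do the reacting atoms lie at the saddle point?

A: They form a ring of six atoms, in a chair.

B: Three things stay open, then. How high is the barrier? From which starting point is it counted? What happens to the number when the level of theory changes?

A: One convention comes before any energy: the level is ωB97M-V/def2-TZVP//B3LYP-D3(BJ)/def2-SVP in the gas phase, the energies are given in electronic energy and a barrier is counted from the reactant at its lowest located minimum, unless something else is named. The saddle point carries a 23.6 kcal/mol barrier at ωB97M-V/def2-TZVP//B3LYP-D3(BJ)/def2-SVP in the gas phase, in electronic energy, above the reactant at its lowest located minimum.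

B: Can the count begin anywhere else?

A: The path has a minimum of its own at the reactant end, and that is a starting point in its own right. The same saddle point carries a 21.4 kcal/mol barrier at ωB97M-V/def2-TZVP//B3LYP-D3(BJ)/def2-SVP in the gas phase, in electronic energy, above the minimum at the reactant end of the path.

B: And with the geometries kept, what does each level give?

A: With the saddle point and the minima on both sides kept as optimised at B3LYP-D3(BJ)/def2-SVP, the barrier in electronic energy above the reactant at its lowest located minimum in the gas phase comes to 18.4 kcal/mol at B3LYP-D3(BJ)/def2-SVP, 24.5 kcal/mol at M06-2X/6-31G(d), 21.8 kcal/mol at PBE0-D3(BJ)/def2-SVP, 25.3 kcal/mol at ωB97X-D/def2-SVP and 23.6 kcal/mol at ωB97M-V/def2-TZVP.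

B: How far does each one stand from the level that made the geometries?

A: Taking them in turn, in electronic energy in the gas phase, the change from B3LYP-D3(BJ)/def2-SVP to M06-2X/6-31G(d)//B3LYP-D3(BJ)/def2-SVP raises the barrier, counted from the reactant at its lowest located minimum, by 6.1 kcal/mol. Next, in electronic energy in the gas phase, the change from B3LYP-D3(BJ)/def2-SVP to PBE0-D3(BJ)/def2-SVP//B3LYP-D3(BJ)/def2-SVP raises the barrier, counted from the reactant at its lowest located minimum, by 3.4 kcal/mol. And in electronic energy in the gas phase, the change from B3LYP-D3(BJ)/def2-SVP to ωB97X-D/def2-SVP//B3LYP-D3(BJ)/def2-SVP raises the barrier, counted from the reactant at its lowest located minimum, by 6.9 kcal/mol.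

B: Where does the step lead?

A: The step ends with a reaction energy of -33.0 kcal/mol at B3LYP-D3(BJ)/def2-SVP in the gas phase, in electronic energy, between the minima at the two ends of the path. It also ends with a reaction energy of -35.5 kcal/mol at ωB97M-V/def2-TZVP//B3LYP-D3(BJ)/def2-SVP in the gas phase, in electronic energy, between the minima at the two ends of the path.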